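In `C[C:3]#[CH:5].CC(C)C[S:1][OH:4]>>CC(C)C[S@:1](/[CH:5]=[CH:3]/C)=[O:4]`, C3-H4 and C5-S1 have to form and O4-H4 has to break. Take the left side of the drawing. One molecule is a terminal alkyne: C5 is the end carbon and bears its own hydrogen, C3 bears the methyl group, and the two carbons share a triple bond. In the other molecule, S1 carries the branched alkyl chain and O4, and O4 carries H4. On the right side, the former H4 sits on C3, S1 is joined to C5, and O4 has lost its hydrogen and is drawn doubly bonded to S1. The former triple bond between C3 and C5 is drawn there as a double bond. Each carbon of the alkyne has received one new bond.

The step drawn here, read from left to right, is a syn addition of a sulfenic acid to an alkyne over five centres, giving the vinyl sulfoxide.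

The saddle point of this step and the minima on both sides of it were optimised at B3LYP-D3(BJ)/def2-SVP. How high does the saddle point stand above the two starting molecules? What does the whole step release? And how far do those two numbers differ from level to level, when the optimised structures are taken to other levels as single points?

For what comes now, unless the sentence names something else, read every energy as electronic energy at B3LYP-D3(BJ)/def2-SVP in the gas phase and every barrier as measured from the separated molecules. For the saddle point, the calculation finds a barrier of 11.3 kcal/mol in electronic energy above the separated molecules at B3LYP-D3(BJ)/def2-SVP in the gas phase. The step as a whole has a reaction energy that comes to -24.9 kcal/mol in electronic energy between the separate, relaxed molecules of the two sides at B3LYP-D3(BJ)/def2-SVP in the gas phase. Each shift named below is counted from that pair of numbers.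

The single points begin with B3LYP/6-31G(d). The saddle point there stands at a barrier of 16.3 kcal/mol in electronic energy above the separated molecules at B3LYP/6-31G(d)//B3LYP-D3(BJ)/def2-SVP in the gas phase. For the two ends of the step, the same geometries yield a reaction energy that comes to -25.1 kcal/mol in electronic energy between the separate, relaxed molecules of the two sides at B3LYP/6-31G(d)//B3LYP-D3(BJ)/def2-SVP in the gas phase. In electronic energy in the gas phase, the change from B3LYP-D3(BJ)/def2-SVP to B3LYP/6-31G(d)//B3LYP-D3(BJ)/def2-SVP raises the barrier, counted from the separated molecules, by 5.0 kcal/mol.

Then comes ωB97X-D/def2-SVP. The climb to the saddle point appears as a barrier of 16.0 kcal/mol in electronic energy above the separated molecules at ωB97X-D/def2-SVP//B3LYP-D3(BJ)/def2-SVP in the gas phase. The ends of the step are separated by a reaction energy that comes to -24.0 kcal/mol in electronic energy between the separate, relaxed molecules of the two sides at ωB97X-D/def2-SVP//B3LYP-D3(BJ)/def2-SVP in the gas phase. In electronic energy in the gas phase, the change from B3LYP-D3(BJ)/def2-SVP to ωB97X-D/def2-SVP//B3LYP-D3(BJ)/def2-SVP raises the barrier, counted from the separated molecules, by 4.7 kcal/mol.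

The remaining level is M06-2X/def2-TZVP. On those geometries, the whole step has a reaction energy that comes to -26.7 kcal/mol in electronic energy between the separate, relaxed molecules of the two sides at M06-2X/def2-TZVP//B3LYP-D3(BJ)/def2-SVP in the gas phase. The saddle point comes out with a barrier of 17.7 kcal/mol in electronic energy above the separated molecules at M06-2X/def2-TZVP//B3LYP-D3(BJ)/def2-SVP in the gas phase. In electronic energy in the gas phase, the change from B3LYP-D3(BJ)/def2-SVP to M06-2X/def2-TZVP//B3LYP-D3(BJ)/def2-SVP raises the barrier, counted from the separated molecules, by 6.4 kcal/mol.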